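Read the two bonds that have to break off `CC(C)(C)[C:5]1=[CH:6][C@@H:10]2[O:11][C:7](=O)[C@@:9]1(C(F)(F)F)[CH:4]=[CH:8]2>>O=[C:7]=[O:11].CC(C)(C)[c:5]1[c:9](C(F)(F)F)[cH:4][cH:8][cH:10][cH:6]1`: C9-C7 and C10-O11. The step drawn here, read from left to right, is a retro-Diels-Alder loss of carbon dioxide from the bicyclic adduct of a 2-pyrone and an alkyne. Nothing has to be joined between atoms that start apart: every bond of the products already links the same two atoms in the reactant. The reactant is a bicyclic cyclic ester with C9 and C10 as its two bridgeheads. Three bridges of two atoms each link them: C4 and C8, joined by a double bond; C5 and C6, also joined by a double bond; and the ester bridge of C7 and O11, where C7 carries the carbonyl oxygen. C9 bears the trifluoromethyl group, and its neighbour C5 bears the tert-butyl group. C10 bears a hydrogen, as do C4, C6 and C8. The two carbon bridges and the bridgeheads make a six-membered ring of C9, C4, C8, C10, C6 and C5. When C9-C7 and C10-O11 break, the ester bridge leaves as one unit, C7 with both its oxygens, and O11-C7 rises to a double bond in carbon dioxide. C9 and C10 each end up bonded to three atoms instead of four. The six-membered ring becomes the benzene ring of `CC(C)(C)[c:5]1[cH:6][cH:10][cH:8][cH:4][c:9]1C(F)(F)F`, with the two groups on adjacent carbons. In that product all six ring bonds are drawn alike: C4-C8 and C5-C6 start as double bonds, and C9-C4, C9-C5, C8-C10 and C10-C6 start as single bonds. Each barrier stands above the reactant at its lowest located minimum; no structure was relaxed in a solvent model: each such model acts on the gas-phase geometries as they are; barriers are told in electronic energy, at B3LYP-D3(BJ)/def2-SVP. In the gas phase this step's barrier is 14.2 kcal/mol; in a conductor-like polarizable continuum model of acetonitrile it is 13.1 kcal/mol; that makes a shift of -1.1 kcal/mol. Across the 367 steps counted in this class, the shift of the barrier has -1.0 kcal/mol as its median and -1.8 kcal/mol to -0.2 kcal/mol as the span of eight in ten; this step is one of the counted; it lies within that span. For a further step that belongs to this class, take 1.0 kcal/mol off its barrier in the gas phase to estimate the one in the conductor-like model of acetonitrile; the margin that goes with the estimate is 0.8 kcal/mol, the farthest that the span runs from its median; the margin speaks of the shift alone and leaves open whether the continuum model is right; at 0.8 kcal/mol the margin is over half of the median's 1.0 kcal/mol: the rule says which way the barrier shifts rather than how far. For the step at hand, 14.2 kcal/mol less 1.0 kcal/mol gives 13.2 kcal/mol; the calculation in the conductor-like model of acetonitrile gives 13.1 kcal/mol, a distance of 0.1 kcal/mol, inside the margin; without the 1.0 kcal/mol of the rule the gap is 1.1 kcal/mol.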